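The forecaster thought of a one-centre elimination on seeing `[H]/N=C(/C)[N:6](O)[CH2:2][CH3:9]`. Reading the drawn structures: C2 carries N6, the methyl carbon C9 and the hydrogen H2. C2-C9 breaks, C2-H2 breaks, and C9-H2 forms, so methane `[CH4:9]` leaves and `[H]/[C-:2]=[N+:6](O)/C(C)=N\[H]` stays. The three reacting atoms C2, H2 and C9 make a ring of three at the transition state. In the product C2 is drawn with a negative formal charge next to a positive N6, and C2-N6 rises to a double bond.

Now the forecast, for my own reference. The forecaster reasoned that two bonds are given up at one carbon while only one new bond comes back. It reasoned that such a trade should be very costly, and it expected the barrier to sit accordingly. The forecaster argued that the hydroxy group and the amidine carbon on the nitrogen would weaken the help that the nitrogen could give to the divalent carbon. The forecaster concluded that the product would lie well above the reactant, so that the transition state should look like the products. The forecaster pictured the methyl carbon already pulled away, with the hydrogen bridging the two carbons. It expected the old bond to hydrogen to be strongly stretched, and it expected the new bond to hydrogen to be the shorter of the two.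

On to the calculation, geometry to start with. The saddle point has a single imaginary frequency of 1229i cm-1, and the path runs in one stage. For the bridging hydrogen the starting point is C2-H2 at 1.10 Å at the reactant end of the path. The carbon-carbon bond starts as C2-C9 at 1.53 Å. At the saddle point the calculation gives 1.41 Å for C9-H2 and 1.21 Å for C2-H2 and 2.19 Å for C2-C9 at the transition state. For the two bonds to hydrogen, C2-H2 at the transition state, 1.21 Å, is shorter than C9-H2, 1.41 Å. The forecast that the new bond would be the shorter of the two does not hold.

A note on conventions for what comes next: by bond order is meant the Wiberg bond order in the IAO basis, by charge the IAO charge, at B3LYP-D3(BJ)/def2-SVP. The calculation gives C9-H2 with a bond order of 0.33 at the transition state and C2-N6 with a bond order of 1.30. Between the two breaking bonds, the bond order of C2-C9 at the transition state, 0.54, is smaller than that of C2-H2, 0.61. As an overall measure, the three forming and breaking bonds have made 39% of their change in bond order on average at the transition state, and the calculation gives a synchronicity of 0.89 at the transition state. In the motion across the saddle point, C9-H2 makes up 80% of the stretching of the three forming and breaking bonds in the imaginary mode, while C2-H2 makes up 19% of the stretching of the three forming and breaking bonds in the imaginary mode. The charges are worth keeping too. The calculation gives C2 with a charge of -0.13 e at the reactant end of the path and C2 with a charge of -0.28 e at the transition state.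

Now the energies, and the convention for them: what follows is electronic energy at ωB97M-V/def2-TZVP on geometries from B3LYP-D3(BJ)/def2-SVP in the gas phase wherever nothing else is named, with each barrier counted from the minimum at the reactant end of the path. The climb comes out in the calculation as a barrier of 81.7 kcal/mol in electronic energy above the minimum at the reactant end of the path at ωB97M-V/def2-TZVP//B3LYP-D3(BJ)/def2-SVP in the gas phase. For the whole step the calculation gives a reaction energy of 52.6 kcal/mol in electronic energy between the minima at the two ends of the path at ωB97M-V/def2-TZVP//B3LYP-D3(BJ)/def2-SVP in the gas phase.

Item by item, then. On the barrier: the blind forecast of 88.0 kcal/mol for the barrier in electronic energy above the minimum at the reactant end of the path at ωB97M-V/def2-TZVP//B3LYP-D3(BJ)/def2-SVP in the gas phase came out 6.3 kcal/mol too high. On the new bond to hydrogen: the blind forecast of 1.42 Å for C9-H2 at the transition state came out 0.01 Å too long, which counts as a hit. On the old bond to hydrogen: the forecast of 1.48 Å for C2-H2 came out 0.27 Å too long. On the position of the saddle point: the blind forecast that the transition state would be late does not hold: the saddle point is early.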